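Which bonds are gone, and which are new, when this bicyclic reactant turns into its products? On the left of `C[C:8]1=[CH:10][C@@H:5]2[C:9](=O)[O:11][C@H:1]1[C:4](Br)=[C:3]2C>>C[c:8]1[cH:10][cH:5][c:3](C)[c:4](Br)[cH:1]1.O=[C:9]=[O:11]`, a methyl group sits on C8 and another on C3, a bromine sits on C4, and the reacting atoms C5 and C1 carry one hydrogen each. The step drawn here, read from left to right, is a retro-Diels-Alder loss of carbon dioxide from the bicyclic adduct of a 2-pyrone and an alkyne. The reactant `C[C:8]1=[CH:10][C@@H:5]2[C:9](=O)[O:11][C@H:1]1[C:4](Br)=[C:3]2C` has C5 and C1 as its bridgehead carbons, joined by three bridges of two atoms each: C10 and C8 with a double bond between them, C3 and C4 with another, and C9 and O11, where C9 also holds a carbonyl oxygen. The products are `C[c:8]1[cH:10][cH:5][c:3](C)[c:4](Br)[cH:1]1`, a benzene ring bearing the bromine and both methyl groups, and `O=[C:9]=[O:11]`, carbon dioxide. The bonds C5-C9 and C1-O11 break, and no bond forms between atoms that stand apart on the left. O11-C9 rises to a double bond, and C9 then holds two double bonds to oxygen. C5-C10, C5-C3, C8-C1 and C1-C4 are drawn single on the left and gain double-bond character as bonds of the benzene ring. C10-C8 and C3-C4, drawn double on the left, are bonds of that same ring on the right. By reaction energy is meant the difference between the separate, relaxed molecules of the two sides; the comparison is of electronic energies in the gas phase; one set of geometries, optimised at B3LYP-D3(BJ)/def2-SVP, serves both levels. This step's reaction energy reads -44.3 kcal/mol at B3LYP-D3(BJ)/def2-SVP and -41.1 kcal/mol at ωB97M-V/def2-TZVP, a shift of +3.2 kcal/mol. Within the class, over 367 counted steps, the shift has a median of +3.6 kcal/mol, eight of ten from +3.0 kcal/mol to +4.4 kcal/mol; among those counted, this step lies inside that span. On a further step of the class, the reaction energy at ωB97M-V/def2-TZVP is estimated as the one at B3LYP-D3(BJ)/def2-SVP plus 3.6 kcal/mol, with a margin of 0.8 kcal/mol, as far as that span reaches from the median; that margin is on the change of level alone. On this step: -44.3 kcal/mol plus 3.6 kcal/mol gives -40.7 kcal/mol; the calculation at ωB97M-V/def2-TZVP has -41.1 kcal/mol; the two values lie 0.4 kcal/mol apart, inside the margin.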